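Start with what the drawing can be trusted for: which groups sit on which atoms. The diene `C[Si](C)(C)/[CH:3]=[CH:5]\[CH:2]=[CH2:4]` carries a trimethylsilyl group on its terminus C3, and its other terminus, C4, is a methylene end. The alkyne `C[C:8]#[C:1]C#N` has two different ends: C1 bears the cyano group and C8 bears a methyl group. What must happen is also legible. Each diene terminus has to bond to one alkyne carbon, and there are two ways to pair them.

The first pairing is the meta path, `C[Si](C)(C)/[CH:3]=[CH:5]\[CH:2]=[CH2:4].C[C:8]#[C:1]C#N>>C[Si](C)(C)[C@@H:3]1[CH:5]=[CH:2][CH2:4][C:1](C#N)=[C:8]1C`. Here C4-C1 forms and C3-C8 forms, giving `C[C:8]1=[C:1](C#N)[CH2:4][CH:2]=[CH:5][C@H:3]1[Si](C)(C)C`, where C3 with its silyl group stands next to C8 with its methyl group. The second pairing is the ortho path, `C[Si](C)(C)/[CH:3]=[CH:5]\[CH:2]=[CH2:4].C[C:8]#[C:1]C#N>>C[Si](C)(C)[C@H:3]1[CH:5]=[CH:2][CH2:4][C:8](C)=[C:1]1C#N`. Here C4-C8 forms and C3-C1 forms, giving `C[C:8]1=[C:1](C#N)[C@@H:3]([Si](C)(C)C)[CH:5]=[CH:2][CH2:4]1`, where C3 with its silyl group stands next to C1 with its cyano group. Either way a ring of six carbons closes. On both paths C2-C5 rises to a double bond, while C4-C2 and C5-C3 each drop to a single bond. C1-C8 is drawn triple in the alkyne and double in the ring.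

Can the drawing say how high each barrier stands? It can only invite a forecast. The forecaster reasoned that the cyano group would concentrate the vacant orbital on C8 and that C8 would want to bond first and most tightly. It thought that the silyl group would act as a mild donor and push the occupied orbital density to C4. That would match C4 with C8 and leave C3 for C1. The forecaster argued that the large silyl group on C3 would also prefer the slim cyano-bearing C1 to the methyl-bearing C8. The forecaster expected that the ortho path would have the lower barrier.

The convention first: the level is ωB97M-V/def2-TZVP//B3LYP-D3(BJ)/def2-SVP in the gas phase, the energies are given in electronic energy and a barrier is counted from the separated molecules, unless something else is named. Now the two paths side by side: the blind forecast that the ortho path would have the lower barrier does not hold: the barrier in electronic energy above the separated molecules at ωB97M-V/def2-TZVP//B3LYP-D3(BJ)/def2-SVP in the gas phase on the meta path, 24.0 kcal/mol, and that on the ortho path, 23.8 kcal/mol, are about the same.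

How wide is the gap, then? The barrier in electronic energy above the separated molecules at ωB97M-V/def2-TZVP//B3LYP-D3(BJ)/def2-SVP in the gas phase of the ortho path and that of the meta path lie 0.2 kcal/mol apart, which counts as about the same. The ortho path and the meta path lie too close to name a winner.

Two barriers still leave the saddle points themselves unexamined. In both, the reacting atoms form a ring of six atoms at the transition state. How far has each new bond come there? The measure has to be fixed before any figure means anything: bond orders are Wiberg bond orders in the IAO basis and charges are IAO charges, at B3LYP-D3(BJ)/def2-SVP. For the first pairing, C4-C1 stands at 21% of its change in bond order at the meta transition state, and C3-C8 stands at 32% of its change in bond order. The second pairing has its own figures: C4-C8 stands at 31% of its change in bond order at the ortho transition state, and C3-C1 stands at 22% of its change in bond order. Do these saddle points stand nearer the start of the path or its end? The transition state is early in both paths.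

What do the two alkyne carbons carry at these points? The calculation finds a charge of -0.12 e on C1 at the meta transition state beside a charge of 0.03 e on C8. The second path shows a charge of -0.11 e on C1 at the ortho transition state beside a charge of 0.03 e on C8. Turning to the two diene termini, the two paths are about the same in the charge on C4 and the charge on C3, all at the transition state.

And the products, which differ in where the groups stand? The reaction energy in electronic energy between the separate, relaxed molecules of the two sides at ωB97M-V/def2-TZVP//B3LYP-D3(BJ)/def2-SVP in the gas phase on the meta path, -66.8 kcal/mol, and that on the ortho path, -67.1 kcal/mol, are about the same.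

One check remains: does the comparison of barriers hang on the method used for the energies? The method behind the geometries brings barriers of its own: the barrier in electronic energy above the separated molecules at B3LYP-D3(BJ)/def2-SVP in the gas phase on the meta path, 18.3 kcal/mol, and that on the ortho path, 18.2 kcal/mol, are about the same.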